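`N[CH:4]1[CH2:1][C:9](=O)CC[CH:3]1O`

Four carbon atoms carry every change in this step: C3, C4, C1 and C9, which form a ring of four atoms at the saddle point. In the reactant `N[CH:4]1[CH2:1][C:9](=O)CC[CH:3]1O` all four belong to the carbocycle. C4 bears the amino group, C1 is the methylene group beside it, C9 is the carbonyl carbon and C3 bears the hydroxyl group.

Which bonds must change to reach `O=[C:9]1CC[CH:3]1O` and `N[CH:4]=[CH2:1]`? C3-C4 breaks and C1-C9 breaks, so the fragment made of C4 and C1 leaves the ring. C3-C9 forms, and what remains of the carbocycle closes on itself. C4-C1 rises to a double bond in the departing fragment, which keeps the amino group on C4.

What does the ring count say about the products? The reactant ring has six carbon atoms; two of them leave, and the ketone that is left has a ring of four carbon atoms with the hydroxyl group now next to the carbonyl carbon.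

Where do the geometries come from? The saddle point and the minima on both sides of it were optimised at B3LYP-D3(BJ)/def2-SVP in the gas phase, and each of the other levels enters as a single point on those structures. On the convention for the energies: what follows is electronic energy at B3LYP-D3(BJ)/def2-SVP in the gas phase wherever nothing else is named, with each barrier counted from the minimum at the reactant end of the path.

How high is the barrier at the level of the optimisation, and what do the other three levels make of it? In the calculation, with the saddle point and the minima on both sides kept as optimised at B3LYP-D3(BJ)/def2-SVP, the barrier in electronic energy above the minimum at the reactant end of the path in the gas phase comes to 78.7 kcal/mol at B3LYP-D3(BJ)/def2-SVP, 78.7 kcal/mol at B3LYP/def2-SVP, 82.6 kcal/mol at M06-2X/def2-TZVP and 83.5 kcal/mol at ωB97M-V/def2-TZVP.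

What part of the barrier at the level of the optimisation belongs to the dispersion term? Here the comparison of the two runs says that at B3LYP-D3(BJ)/def2-SVP, in electronic energy, the D3(BJ) dispersion term moves the barrier, counted from the minimum at the reactant end of the path, by 0.0 kcal/mol, which counts as about the same.

How does the reaction energy stand at the four levels? The level of the optimisation yields a reaction energy in electronic energy between the minima at the two ends of the path at B3LYP-D3(BJ)/def2-SVP in the gas phase that comes to 33.3 kcal/mol. Leaving the dispersion term out, one finds a reaction energy in electronic energy between the minima at the two ends of the path at B3LYP/def2-SVP//B3LYP-D3(BJ)/def2-SVP in the gas phase that comes to 30.7 kcal/mol. Next in the series comes a reaction energy in electronic energy between the minima at the two ends of the path at M06-2X/def2-TZVP//B3LYP-D3(BJ)/def2-SVP in the gas phase that comes to 36.2 kcal/mol. The fourth level returns a reaction energy in electronic energy between the minima at the two ends of the path at ωB97M-V/def2-TZVP//B3LYP-D3(BJ)/def2-SVP in the gas phase that comes to 36.1 kcal/mol.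

How does the barrier move against the level of the optimisation? For the first of the two remaining levels, going from B3LYP-D3(BJ)/def2-SVP to M06-2X/def2-TZVP//B3LYP-D3(BJ)/def2-SVP, in electronic energy in the gas phase, raises the barrier, counted from the minimum at the reactant end of the path, by 3.9 kcal/mol. For the second, going from B3LYP-D3(BJ)/def2-SVP to ωB97M-V/def2-TZVP//B3LYP-D3(BJ)/def2-SVP, in electronic energy in the gas phase, raises the barrier, counted from the minimum at the reactant end of the path, by 4.8 kcal/mol.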